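`[CH-:7]=[N+:4]=[CH2:1].C[CH3:2]`

Let us take stock of the bonds. C7-H2 forms, C2-C1 forms, and C2-H2 breaks. Apart from C1-N4 dropping from a double to a single bond, that is the whole list as drawn, and you can read it off the labelled reaction yourself: `[CH-:7]=[N+:4]=[CH2:1].C[CH3:2]>>C[CH2:2][CH2:1][N:4]=[CH2:7]`.

Look at the two partners. One is `[CH-:7]=[N+:4]=[CH2:1]`, a chain of three heavy atoms with nitrogen N4 in the middle. As drawn, C7 carries a negative formal charge and N4 a positive one, and C1 is the methylene end. The other partner is ethane, `C[CH3:2]`, which offers one of its carbons, C2, and one hydrogen on that carbon, H2. In the product `C[CH2:2][CH2:1][N:4]=[CH2:7]` the former H2 sits on C7, and C2 is joined to C1. The ethyl group and its hydrogen have gone to opposite ends of the three-atom chain.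

What do you want to know about such a step? Three things. Where on the path does the transition state lie? How high is it? And where do the three bonds stand at chosen points between the reactant end and the product end?

Two conventions are needed for what comes. On the bonds, the charges are IAO charges and the bond orders are of Wiberg's kind, in the IAO basis. On the energies, energies are given in electronic energy at B3LYP-D3(BJ)/def2-SVP in the gas phase, unless something else is named, and a barrier is counted from the complex of the two partners.

Now walk the path from the reactant end. Keep your eye on H2 and ask how it stands to C2, which holds it, and to C7, which is to receive it; note also the distance between the two carbons C2 and C1. The calculation finds that at 24% of the stretch of the path in which the bonds change the electronic energy at B3LYP-D3(BJ)/def2-SVP in the gas phase is 30.4 kcal/mol above the complex of the two partners, with C7-H2 at 1.73 Å (bond order 0.13), C2-C1 at 2.52 Å (0.09), C2-H2 at 1.11 Å (0.83).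

Where is the top? In the computed path, the transition state lies at 44% of the stretch of the path in which the bonds change. How does that place look when you go by the bonds themselves? Here judged by how far the bond changes have come, the transition state is central. And what of the two bonds that share H2? At the top, C7-H2 and C2-H2 are about equally far along at the transition state.

You can also ask of each bond where its own midpoint lies. For the bond that receives the hydrogen, C7-H2 reaches half of its change at 44% of the stretch of the path in which the bonds change. For the bond that gives it up, C2-H2 reaches half of its change at 44% of that stretch. For the carbon-carbon bond, C2-C1 reaches half of its change at 50% of that stretch. Is there any pause in the bond changes on the way? As to the shape, along the path the bonds change in one stage.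

How high is the top, then? The path's own level yields a 41.6 kcal/mol barrier in electronic energy above the complex of the two partners at B3LYP-D3(BJ)/def2-SVP in the gas phase. A single-point energy on the same geometry gives a 43.8 kcal/mol barrier in electronic energy above the complex of the two partners at ωB97M-V/def2-TZVP//B3LYP-D3(BJ)/def2-SVP in the gas phase.

Now go on to the product end of the stretch. Look again at the same three pairs of atoms: H2 with C7, H2 with C2, and C2 with C1. Pay particular attention to the length of the carbon-carbon contact and set it against its bond order. In the optimised path, at 98% of the stretch of the path in which the bonds change the electronic energy at B3LYP-D3(BJ)/def2-SVP in the gas phase is 1.3 kcal/mol below the complex of the two partners, with C7-H2 at 1.11 Å (bond order 0.92), C2-C1 at 2.07 Å (0.87), C2-H2 at 2.10 Å (0.02).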